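Around the reacting atoms of `C[S@:5](=O)[O:3][CH2:8][C:1]#[C:6]c1cccc(C#N)c1>>C[S:5](=O)(=[O:3])[C:6](c1cccc(C#N)c1)=[C:1]=[CH2:8]`, the sulfur S5 carries a methyl group and a doubly bonded oxygen, and its singly bonded oxygen O3 joins it to the methylene carbon C8. As drawn, from left to right, this step is a [2,3] rearrangement of a propargyl sulfinate to an allenyl sulfone. C8 stands on C1, one end of the triple bond C6-C1. The other end, C6, bears a phenyl ring with a cyano group meta to the triple bond, and C1 bears nothing beyond its two carbon neighbours. S5 is drawn as a stereocentre. The atoms S5, O3, C8, C1 and C6 make up an open chain in the reactant, with S5 and C6 at its two ends. The step joins those ends: the carbon-sulfur bond C6-S5 forms. At the saddle point the reacting atoms form a ring of five atoms. The carbon-oxygen bond C8-O3 breaks, O3 is then bound to S5 alone, and O3-S5 rises to a double bond. S5 in the product bears the methyl group, two doubly bonded oxygens and C6, and it is no longer a stereocentre. In the carbon chain, C1-C8 rises to a double bond and the triple bond C6-C1 drops to a double bond. C1 now stands between two double bonds, and C8 is a terminal methylene. Gas phase, electronic energies, barriers from the reactant at its lowest located minimum; the geometries come from B3LYP-D3(BJ)/def2-SVP. This step's barrier is 31.5 kcal/mol at M06-2X/def2-TZVP and 27.7 kcal/mol at ωB97M-V/def2-TZVP: it moves by -3.8 kcal/mol. The median move among 85 steps of its class computed alike is -2.7 kcal/mol; eight of ten are found in the span from -3.8 kcal/mol to -1.9 kcal/mol: this step lies at the lower edge of that span. The barrier at ωB97M-V/def2-TZVP of a next step computed alike is estimated by its barrier at M06-2X/def2-TZVP with the class's median added, give or take 1.1 kcal/mol: eight of ten or more of the steps counted came within the allowance. By themselves this step's two barriers differ by 3.8 kcal/mol; the median puts the sum at 28.8 kcal/mol, a distance of 1.1 kcal/mol: within the allowance. The 85 steps counted include this step.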